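Reading the drawing for what sits at the reacting atoms: `C[Se@:1](=[O:4])[CH2:7][CH:9]1CCCC1>>C[Se:1][OH:4].C1CC[C:9](=[CH2:7])C1`.

The step drawn here, read from left to right, is a selenoxide syn elimination.

The reactant is `C[Se@:1](=[O:4])[CH2:7][CH:9]1CCCC1`, one neutral molecule. Se1 carries three groups: a methyl group, the doubly bonded oxygen O4 and the methylene carbon C7. The drawing also gives selenium a defined stereo configuration. C7 is the link between selenium and C9, and it holds two hydrogens of its own. C9 is a member of a saturated five-membered carbocycle. Its bonds go to two ring neighbours, to C7 and to its one hydrogen, H9. The other four ring carbons are unlabelled methylene groups, and none of them appears among the bonds that change. The same goes for the methyl group on selenium. Note for later: the oxygen that takes up the hydrogen is bonded to selenium, and the hydrogen sits on the carbon one atom along from the methylene link.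

Now the changes. One bond forms, H9-O4, and two break, H9-C9 and C7-Se1. C9-C7 rises to a double bond, and Se1-O4 drops to a single bond. All of this belongs to one step, with no intermediate drawn. At the saddle point the reacting atoms form a ring of five atoms: Se1, O4, H9, C9 and C7.

One molecule gives two: `C[Se]O`, with a hydroxyl group on selenium beside the methyl group, and `C=C1CCCC1`, with a double bond running from the intact carbocycle out to a methylene end.

Counted from the reactant at its lowest located minimum; in this class one molecule passes through the saddle point; all at B3LYP-D3(BJ)/def2-SVP in the gas phase, the geometries and harmonic frequencies too.

Vibrations keep half a quantum each even at absolute zero: the zero-point energy; its change on the way to the saddle point goes into the barrier.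

This reaction's barrier: 18.8 kcal/mol in electronic energy, 15.2 kcal/mol with zero-point energy; the correction is -3.6 kcal/mol.

Over 69 counted reactions of the class: a median of -3.6 kcal/mol, -3.9 kcal/mol to -3.3 kcal/mol for four in five.

Taking 3.6 kcal/mol off the electronic barrier of each of these reactions gave the one with zero-point energy to within 0.3 kcal/mol in at least four cases in five: the margin to keep.

Here: 18.8 kcal/mol less 3.6 kcal/mol leaves 15.2 kcal/mol, against 15.2 kcal/mol computed: 0.0 kcal/mol apart, inside the margin. B3LYP-D3(BJ)/def2-SVP puts this step's electronic barrier too low: on the same geometries ωB97M-V/def2-TZVP gives 26.6 kcal/mol.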